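Drawn as `O=[S@@:4]1[CH2:2][CH:7]=[CH:3][C@H:1](Cc2ccccc2)[O:5]1>>O=[S:4]=[O:5].c1ccc(C/[CH:1]=[CH:3]\[CH:7]=[CH2:2])cc1`, the step has a benzyl group on C1, the ring carbon bonded to O5, and a methylene at C2, bonded to S4. As drawn, from left to right, this step is a retro-hetero-Diels-Alder loss of sulfur dioxide from a sultine to a diene. The left side is the one molecule `O=[S@@:4]1[CH2:2][CH:7]=[CH:3][C@H:1](Cc2ccccc2)[O:5]1`, a ring of six atoms running S4, C2, C7, C3, C1, O5 and back to S4. S4 also carries an oxygen outside the ring by a double bond, and C7 and C3 are the ring's alkene carbons. C1 and S4 are both drawn as stereocentres. The right side holds two molecules. One is sulfur dioxide, `O=[S:4]=[O:5]`, made of S4, O5 and the outer oxygen. The other is the open-chain diene `[CH2:2]=[CH:7]/[CH:3]=[CH:1]\Cc1ccccc1`, with C2 as its methylene end and the benzyl group on C1 at its other end. C2-S4 breaks and C1-O5 breaks, and these are the two bonds that are gone. No new bond links two atoms that were apart on the left. C2-C7 rises to a double bond, C3-C1 rises to a double bond, and C7-C3 drops to a single bond. O5-S4 rises to a double bond. The C3-C1 double bond of the diene is drawn cis, with the benzyl group and C7 on the same side. A reaction energy is the difference between the separate, relaxed molecules of the two sides; the geometries come from B3LYP-D3(BJ)/def2-SVP and stay the same at both levels; the energies are electronic, in the gas phase. This step's reaction energy reads 18.2 kcal/mol at B3LYP-D3(BJ)/def2-SVP and 6.2 kcal/mol at B3LYP-D3(BJ)/def2-TZVP: the reaction energy shifts by -12.0 kcal/mol. Among the 326 steps counted for this class, the shift has a median of -10.8 kcal/mol, eight of ten from -11.6 kcal/mol to -10.1 kcal/mol; this step, one of those counted, lies under that span. For a further step of this class, the class's rule gives that step's reaction energy at B3LYP-D3(BJ)/def2-TZVP as the one at B3LYP-D3(BJ)/def2-SVP less 10.8 kcal/mol, allowing 0.8 kcal/mol, that span's farthest reach from its median; that margin is on the change of level alone. Worked on this step, 18.2 kcal/mol less 10.8 kcal/mol makes 7.4 kcal/mol; the calculation at B3LYP-D3(BJ)/def2-TZVP has 6.2 kcal/mol; the two values lie 1.2 kcal/mol apart, outside the margin.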